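At the saddle point of `CO[c:3]1[cH:8][cH:1]o[cH:9]1.c1cc(C[CH:6]=[O:7])ccn1>>CO[C:3]1=[CH:8][C@@H:1]2O[C@H:9]1[O:7][C@@H:6]2Cc1ccncc1`, the reacting atoms form a ring of six: C1, C8, C3, C9, O7 and C6. What can be trusted from the drawing alone? The five-membered ring carries the methoxy group on C3, and C1 and C9 are the two carbons joined to its ring oxygen. The second molecule brings an aldehyde carbon C6 and its oxygen O7, with a methylene group linking C6 to the pyridine ring. Two bonds form: C1-C6 and C9-O7. C8-C3 rises to a double bond, C1-C8 drops to a single bond, C3-C9 drops to a single bond, and C6-O7 drops to a single bond. As drawn, from left to right, this step is a hetero-Diels-Alder reaction of a diene with a heterodienophile. The transition state is endo.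

None of this gives an energy, and a barrier is always a barrier at some level. So what has to be known? The saddle point and the minima on both sides were optimised at B3LYP-D3(BJ)/def2-SVP, and every other level here is a single point on those geometries. How high is the barrier at each level, and how far apart do the levels stand?

Unless something else is named, barriers are counted from the separated molecules and given in electronic energy, in the gas phase, at B3LYP-D3(BJ)/def2-SVP. The geometry's own level yields a barrier of 19.1 kcal/mol in electronic energy above the separated molecules at B3LYP-D3(BJ)/def2-SVP in the gas phase. One single point differs from that level by the dispersion term alone. It yields a barrier of 29.6 kcal/mol in electronic energy above the separated molecules at B3LYP/def2-SVP//B3LYP-D3(BJ)/def2-SVP in the gas phase. The other single point has another functional and another basis set. There the calculation arrives at a barrier of 22.8 kcal/mol in electronic energy above the separated molecules at ωB97X-D/6-311+G(d,p)//B3LYP-D3(BJ)/def2-SVP in the gas phase.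

A sceptic also asks about the two ends of the step: what separates product from reactants at each level? The geometry's own level has a reaction energy of -0.9 kcal/mol in electronic energy between the separate, relaxed molecules of the two sides at B3LYP-D3(BJ)/def2-SVP in the gas phase. The single point with the dispersion term removed has a reaction energy of 6.7 kcal/mol in electronic energy between the separate, relaxed molecules of the two sides at B3LYP/def2-SVP//B3LYP-D3(BJ)/def2-SVP in the gas phase. The remaining single point has a reaction energy of -4.2 kcal/mol in electronic energy between the separate, relaxed molecules of the two sides at ωB97X-D/6-311+G(d,p)//B3LYP-D3(BJ)/def2-SVP in the gas phase.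

Back to the barrier: how large is each shift against the geometry's own level? At B3LYP-D3(BJ)/def2-SVP, in electronic energy, the D3(BJ) dispersion term lowers the barrier, counted from the separated molecules, by 10.5 kcal/mol. For the remaining level, going from B3LYP-D3(BJ)/def2-SVP to ωB97X-D/6-311+G(d,p)//B3LYP-D3(BJ)/def2-SVP, in electronic energy in the gas phase, raises the barrier, counted from the separated molecules, by 3.7 kcal/mol.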